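`CNC(=O)[C@H:9]([CH3:5])[N+:1](C)(C)[O-:6]`

C9 of `CNC(=O)[C@H:9]([CH3:5])[N+:1](C)(C)[O-:6]` carries four groups: one hydrogen, the methyl carbon C5, an amide group whose nitrogen bears one methyl, and N1. N1 in turn bears two methyl groups and O6, with a formal plus charge on N1 and a formal minus charge on O6.

Which bonds must change to reach the products? The chain O6, N1, C9, C5, H5 holds every reacting atom. H5-O6 forms, H5-C5 breaks, C9-N1 breaks, and C5-C9 rises to a double bond. The two products are `C=CC(=O)NC` and `CN(C)O`.

At which level were the structures found? The saddle point, with the amide carbonyl group s-trans to the forming C5-C9 double bond, and the minima on both sides were optimised at B3LYP-D3(BJ)/def2-SVP. Every other level is a single point on those geometries.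

How high is the barrier to this change, and what energy separates its two sides? The level is B3LYP-D3(BJ)/def2-SVP in the gas phase and the energies are given in electronic energy, unless something else is named; a barrier is counted from the reactant at its lowest located minimum. For the step itself, the calculation finds a barrier of 22.5 kcal/mol in electronic energy above the reactant at its lowest located minimum at B3LYP-D3(BJ)/def2-SVP in the gas phase. The overall change carries a reaction energy of 15.2 kcal/mol in electronic energy between the separate, relaxed molecules of the two sides at B3LYP-D3(BJ)/def2-SVP in the gas phase.

Does a change of basis set alter these numbers, and by how much? Next in line is B3LYP-D3(BJ)/def2-TZVP, which differs from the geometry's level in its basis set alone. That single point yields a barrier of 24.4 kcal/mol in electronic energy above the reactant at its lowest located minimum at B3LYP-D3(BJ)/def2-TZVP//B3LYP-D3(BJ)/def2-SVP in the gas phase. For the overall change it brings a reaction energy of 11.0 kcal/mol in electronic energy between the separate, relaxed molecules of the two sides at B3LYP-D3(BJ)/def2-TZVP//B3LYP-D3(BJ)/def2-SVP in the gas phase. In electronic energy in the gas phase, the change from B3LYP-D3(BJ)/def2-SVP to B3LYP-D3(BJ)/def2-TZVP//B3LYP-D3(BJ)/def2-SVP raises the barrier, counted from the reactant at its lowest located minimum, by 1.9 kcal/mol.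

What remains is a level with another functional and another basis set. What does it give for the same saddle point and the same minima? This single point delivers a barrier of 31.4 kcal/mol in electronic energy above the reactant at its lowest located minimum at M06-2X/6-311+G(d,p)//B3LYP-D3(BJ)/def2-SVP in the gas phase. Its figure for the overall change is a reaction energy of 14.1 kcal/mol in electronic energy between the separate, relaxed molecules of the two sides at M06-2X/6-311+G(d,p)//B3LYP-D3(BJ)/def2-SVP in the gas phase. In electronic energy in the gas phase, the change from B3LYP-D3(BJ)/def2-SVP to M06-2X/6-311+G(d,p)//B3LYP-D3(BJ)/def2-SVP raises the barrier, counted from the reactant at its lowest located minimum, by 9.0 kcal/mol.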